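`O=[N+]([O-])c1cccc([C@H:3]2[CH:8]=[CH:1][CH2:2][S@:9](=O)[O:4]2)c1>>O=[N+]([O-])c1cccc(/[CH:3]=[CH:8]/[CH:1]=[CH2:2])c1.O=[S:9]=[O:4]`

`COc1cccc([C@@H:3]2[CH:8]=[CH:1][CH2:2][S@@:9](=O)[O:4]2)c1>>COc1cccc(/[CH:3]=[CH:8]/[CH:1]=[CH2:2])c1.O=[S:9]=[O:4]`

Each of the two reactions drawn here, read from left to right, is a retro-hetero-Diels-Alder loss of sulfur dioxide from a sultine to a diene.

In both the 3-nitrophenyl member and the 3-methoxyphenyl member, the starting molecule holds the same six-membered sultine ring, whose atoms run C3, C8, C1, C2, S9, O4 and back to C3. C8 and C1 share the ring's carbon-carbon double bond, C2 is a methylene, and S9 bears a further oxygen outside the ring besides O4. C3 carries a hydrogen and a substituted phenyl ring.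

Two bonds break, C2-S9 and C3-O4, the same two in both reactions. No two atoms that were apart become bonded. Among the bonds that stay, C1-C8 drops to a single bond, while C2-C1, C8-C3 and O4-S9 each rise to a double bond.

The one group that is changed stands on the phenyl ring: a nitro group in the 3-nitrophenyl member, a methoxy group in the 3-methoxyphenyl member. It sits on no reacting atom and next to none. The phenyl ring hangs on C3, and the group is further off, on the meta carbon, two ring bonds away from the carbon attached to C3.

The products are sulfur dioxide, which holds S9, O4 and the oxygen from outside the ring, and a four-carbon diene running C3, C8, C1, C2, with the phenyl ring on C3 and C2 as a methylene end.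

A barrier means, for both members, the height above the reactant at its lowest located minimum; both levels are asked on one set of geometries, optimised at B3LYP-D3(BJ)/def2-SVP; the numbers compared are electronic energies in the gas phase; no lower barrier is named where the two lie within 1.0 kcal/mol.

At B3LYP-D3(BJ)/def2-SVP the barrier is 15.9 kcal/mol for the 3-nitrophenyl member and 15.0 kcal/mol for the 3-methoxyphenyl member: 0.9 kcal/mol apart, and so too close to call.

The 3-nitrophenyl member comes to a barrier of 11.6 kcal/mol at B3LYP-D3(BJ)/def2-TZVP, the 3-methoxyphenyl member to one of 10.5 kcal/mol: the two lie 1.1 kcal/mol apart, and the 3-methoxyphenyl member has the lower barrier.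

From B3LYP-D3(BJ)/def2-SVP to B3LYP-D3(BJ)/def2-TZVP the 3-nitrophenyl member's barrier moves by -4.3 kcal/mol and the 3-methoxyphenyl member's by -4.5 kcal/mol; the gap, the 3-methoxyphenyl member's barrier less the 3-nitrophenyl member's, goes from -0.9 kcal/mol to -1.1 kcal/mol: a move of 0.2 kcal/mol.

Taking the counted pairs of the class together, 240 pairs of 221 reactions, by size, the median move is 4.4 kcal/mol for a barrier and 0.3 kcal/mol for a gap, and eight gaps of ten move by 1.0 kcal/mol or less; where the gap is called at B3LYP-D3(BJ)/def2-SVP, in 117 pairs, the order holds at B3LYP-D3(BJ)/def2-TZVP in 105, turns in none and is too close to call in 12; this pair is among those counted.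

For a further pair of this class, the estimate of the gap at B3LYP-D3(BJ)/def2-TZVP is the gap at B3LYP-D3(BJ)/def2-SVP, to within 1.0 kcal/mol in eight cases of ten; the barriers themselves move at least twice as far: 4.4 kcal/mol in the median against 0.3 kcal/mol; the 1.0 kcal/mol comes from the spread of the gaps' moves and holds nothing of the error of either level.

Worked on this pair: a move of 0.2 kcal/mol, within the 1.0 kcal/mol that eight of ten keep; and an order that cannot be called at B3LYP-D3(BJ)/def2-SVP is called at B3LYP-D3(BJ)/def2-TZVP: the lower barrier is the 3-methoxyphenyl member's.

How often such an estimate holds was counted on some computed cases of the class; for further cases it may hold less often.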